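`O=[N+]([O-])c1cccc(/[CH:6]=[CH:3]/[CH2:2][N:1]=[N+:9]=[N-:5])c1`

N5-C6 has to be made and N1-C2 has to be broken in `O=[N+]([O-])c1cccc(/[CH:6]=[CH:3]/[CH2:2][N:1]=[N+:9]=[N-:5])c1>>O=[N+]([O-])c1cccc([C@H:6]([N:5]=[N+:9]=[N-:1])[CH:3]=[CH2:2])c1`. The step drawn here, read from left to right, is a [3,3]-sigmatropic shift of an allylic azide (Winstein rearrangement).

The reactant is a benzene ring with two substituents in a meta relationship: a nitro group and a three-carbon chain. C6 is the chain carbon attached to the ring, and it carries one hydrogen. A trans double bond joins it to C3, which also carries one hydrogen. A single bond joins C3 to C2, a methylene carbon, and C2 holds the azide through N1. The azide runs N1, N9, N5: N9 is the middle nitrogen, with a formal plus charge, and N5 is the end nitrogen, with a formal minus charge. Read along the whole chain, the atoms run N5, N9, N1, C2, C3, C6, and the two atoms of the new bond stand at its two ends.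

In this step the N1-C2 bond breaks and the new N5-C6 bond forms. C2-C3 rises to a double bond, and C3-C6 drops to a single bond. The nitrogen chain is drawn with two double bonds on both sides of the arrow, and the ring and its nitro group are drawn unchanged.

The product has a new terminal vinyl group, with C2 as its methylene end. C6 now bears the ring, one hydrogen, C3 and the azide through N5, and it is a stereocentre as drawn. The formal minus charge now stands on N1.

Counted from the reactant at its lowest located minimum: electronic energies, gas phase, geometries from B3LYP-D3(BJ)/def2-SVP throughout. This step's barrier reads 25.8 kcal/mol at B3LYP-D3(BJ)/def2-SVP and 22.9 kcal/mol at B3LYP-D3(BJ)/def2-TZVP, a move by -2.9 kcal/mol. Among the 54 steps of its class computed alike the median move is -2.3 kcal/mol; between -2.6 kcal/mol and -1.6 kcal/mol lie eight of ten: this step lies under the lower end of that span. Add the class's median to a barrier at B3LYP-D3(BJ)/def2-SVP: in eight of ten or more of these steps the sum lay within 0.7 kcal/mol of the barrier at B3LYP-D3(BJ)/def2-TZVP; on a next step of the class allow for as much. On this step itself 25.8 kcal/mol with the median added gives 23.5 kcal/mol, 0.6 kcal/mol from the 22.9 kcal/mol at B3LYP-D3(BJ)/def2-TZVP: within that allowance; the allowance is the longer of the span's two sides, so a step beyond the span's nearer end can still lie within the allowance; with nothing added the two barriers lie 2.9 kcal/mol apart; this step is itself among the 54 steps counted.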